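Notes to self on this step. Two bonds change in `c1cc2c(n[n:2]n(Cc3nnc(s3)Nc3ccccc3)c2=O)cc1.[CH3:4][Cl:7]>>n1c2ccccc2c(=O)n([n+:2]1[CH3:4])Cc1nnc(Nc2ccccc2)s1.[Cl-:7]`: N2-C4 forms and C4-Cl7 breaks. The drawing shows a halide displacement at carbon by a pyridine-type ring nitrogen. N2 is the middle atom of three adjacent nitrogens in a six-membered ring. That ring also holds a carbonyl carbon and is fused to a benzene ring. One nitrogen next to N2 carries a methylene group, which links to a five-membered ring with two nitrogens and a sulfur, and that ring bears a phenylamino group. C4 is the methyl carbon, with three hydrogens and Cl7 on it. In the product N2 bears the methyl group and a formal positive charge, and Cl7 is chloride.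

Open questions: how long are the two changing bonds at the transition state, and how do those lengths sit beside the drawn molecules? Two reference lengths come in here: the computation gives a C4-Cl7 length of 1.79 Å at the path's reactant end and N2-C4 measuring 1.48 Å at the product end. The computed saddle point has lengths of 1.78 Å for N2-C4 and 2.45 Å for C4-Cl7 at the transition state. Are N2, C4 and Cl7 in line? The three atoms sit with N2-C4-Cl7 at 177° in the transition state.

One note on the next numbers: Wiberg bond orders and charges are from GFN2-xTB. How far has each bond changed? The saddle point has N2-C4 with a bond order of 0.59 at the transition state and C4-Cl7 with a bond order of 0.30.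

Which partner gives charge to the other? The substrate has given up charge at the transition state, and the chloromethane has taken up charge at the transition state.

Then the height of the step. On energies, the scale is gas-phase electronic energy, from the isolated molecules, where nothing else is named. OrbMol v2 (a neural network potential) provided both geometries and energies. The calculation gives this step a barrier of 39.7 kcal/mol. The barrier is that of one initial conformer. The potential aims to copy ωB97M-V in def2-TZVPD.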